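Which groups sit next to the metal? Look at the step: `CN([C@@H]1CCCc2ccccc21)[C@@H]1C[C:3](=[O:6])c2ccccc21.[IrH+:4]<-1<-2<-3<-4<-5([N:1](CC[NH2:7]5)S(=O)(c5ccc(cc5)C)=O)<-[c]5([c]4(C)[c-]3([c]1(C)[c]52C)C)C>>CN([C@@H]1CCCc2ccccc21)[C@@H]1C[C@@H:3]([OH:6])c2ccccc21.[Ir+:4]<-1<-2<-3<-45(<-[c]6(C)[c]4([c]3(C)[c-]1([c]26C)C)C)[NH:7]CC[N:1]5S(=O)(=O)c1ccc(C)cc1`. The ligands on Ir4 at the start include pentamethylcyclopentadienyl and a tosylated ethylenediamine. An arrow shows a ligand atom that lends electrons to the metal, and arrows from neighbouring carbons stand together for one side-on hold. Ir4 also holds H4, and N7 on the diamine carries H7. The partner is a ketone: C3 carries O6 and sits in a five-membered ring fused to a benzene ring, with a tertiary amine on the same ring. What happens here is the reduction of a carbonyl group by an iridium hydride and the amine bound beside it. As the drawing has it, C3-H4 and O6-H7 form, and Ir4-H4 and N7-H7 break. Coordinates and energies were taken from OrbMol v2, a neural network potential. The two drawn molecules lie together as one complex at the start and at the end. In the arrangement computed, the aromatic ring on C3 points away from the ring ligand of Ir4. The whole is neutral, as the charges drawn on the metal and on its ring cancel.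

The forecaster was given the structures, the type of step, the method and a remark on the start, and no number. The forecaster reasoned that the iridium was electron-rich, with the methylated ring pushing density onto the metal and a hydridic H4 held beside an acidic N7-H7. It thought the tosyl group weakened N1 as a donor, while N7 in the product became a strongly donating amido nitrogen with partial double-bond character to iridium. It judged the ketone at C3 slightly less electrophilic than a plain ketone through conjugation with its benzene ring, and reasoned that the rigid five-membered ring limited strain on turning tetrahedral, with the amino substituent hindering only one face. It pictured a concerted but asynchronous passage through a six-membered cyclic saddle point, H4 moving ahead and H7 following as O6 grew basic. Starting from a hydrogen-bonded encounter minimum, it judged the barrier modest. It weighed the bonds gained against the bonds lost, let hydrogen bonding of the alcohol to the amido offset part of the cost, and settled on a slightly uphill result. At the transition state it pictured the iridium-hydrogen bond stretched modestly and the forming bond still long, a somewhat early hydride transfer.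

What about the energies? OrbMol v2 approximates ωB97M-V/def2-TZVPD, and a small network taught at that level on like steps corrected its electronic energies. Zero-point energy is not part of the electronic energies, and a hydrogen moves in this step. Barriers are counted from the starting form, as gas-phase electronic energy. The step faces a 24.8 kcal/mol barrier. The start is one located arrangement of the partners, in one conformer, which need not be the lowest. The guess for the barrier, 10.0 kcal/mol, proved 14.8 kcal/mol too low. Counted from the start, the final form is 5.4 kcal/mol higher, and the forecast of 2.0 kcal/mol for the end minus the start turned out 3.4 kcal/mol too low.

Where does the hydride stand? In the starting form Ir4-H4 is 1.58 Å, at the top of the barrier 1.94 Å, and C3-H4 is 1.27 Å at the top of the barrier and 1.10 Å in the final form. The hydride still bridges metal and carbon at the saddle point, nearer to carbon, while the proton is on the move. The guess for Ir4-H4 in the transition structure, 1.74 Å, lay 0.20 Å too short, and the guess for C3-H4 in the transition structure, 1.55 Å, turned out 0.28 Å too long.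

And the proton? N7-H7 is 1.02 Å in the starting form and 1.11 Å at the top of the barrier, and O6-H7 is 0.98 Å in the final form. The saddle-point length of O6-H7 is left out, as the method fixes it less well. At the top of the barrier the angle N7-H7-O6 comes to 164°.

What of the carbonyl and the two nitrogens on the metal? O6-C3 moves from 1.21 Å through 1.31 Å at the top of the barrier to 1.41 Å. Ir4-N7 is 2.15 Å in the starting form, 2.10 Å at the top of the barrier and 1.99 Å in the final form, and Ir4-N1 is 2.14 Å in the starting form, 2.08 Å at the top of the barrier and 2.00 Å in the final form.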